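`C[n:3]1[n:9][n:5][c:7](-c2ccccc2-c2ccccc2)[n:6]1>>C[N-:3][N+:6]#[C:7]c1ccccc1-c1ccccc1.[N:9]#[N:5]`

`C[n:3]1[n:9][n:5][c:7](-c2ccccc2C2CC2)[n:6]1>>C[N-:3][N+:6]#[C:7]c1ccccc1C1CC1.[N:9]#[N:5]`

The two reactions shown share their class: either one, taken from left to right as drawn, is a loss of dinitrogen from a 2-substituted tetrazole to a nitrile imine.

Same in both: the left-hand side is one molecule, a five-membered ring of four nitrogens and one carbon, with a methyl group on N3 and a benzene ring on C7. The right-hand side of each is two molecules. One is dinitrogen, made of N9 and N5. The other is the nitrile imine, an open chain running from the methyl group through N3 and N6 to C7 and on to the benzene ring, with a formal minus charge on N3 and a formal plus charge on N6.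

Bonds, told once for both: C7-N5 and N3-N9 break, and the five-membered ring is gone with them. No new bond joins two atoms that were unbonded on the left. On the right, C7-N6 is drawn as a triple bond, and so is N9-N5.

The one thing changed is a group on the benzene ring. The phenyl member has a second benzene ring there, and the cyclopropyl member has a three-membered carbon ring, each joined through one of its carbons. Either group stands ortho to the ring carbon that carries C7, so two benzene carbons lie between the group and C7. On both sides of both reactions, the group sits further off from the atoms whose bonds change.

At neither level is a structure relaxed again: reactants and products stand as optimised at B3LYP-D3(BJ)/def2-SVP; a reaction energy is, for both members, the difference between the separate, relaxed molecules of the two sides, left-hand side subtracted from right-hand side; what is compared throughout is the electronic reaction energy in the gas phase; a difference of 1.0 kcal/mol or less is too close to call; above that, the lower reaction energy is the more negative or less positive one.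

The phenyl member's reaction energy at B3LYP-D3(BJ)/def2-SVP amounts to 23.1 kcal/mol, the cyclopropyl member's to 25.5 kcal/mol: a difference of 2.4 kcal/mol, and the phenyl member lies lower.

At ωB97M-V/def2-TZVP, 24.5 kcal/mol is computed as the reaction energy of the phenyl member, 25.9 kcal/mol as that of the cyclopropyl member: the phenyl member is lower in reaction energy by 1.4 kcal/mol.

The difference, the cyclopropyl member's reaction energy less the phenyl member's, is what a formal exchange would cost or give: the cyclopropyl member's reaction forwards together with the phenyl member's backwards.

From B3LYP-D3(BJ)/def2-SVP to ωB97M-V/def2-TZVP, +1.4 kcal/mol is the shift of the phenyl member's reaction energy and +0.4 kcal/mol that of the cyclopropyl member's; the difference reads +2.4 kcal/mol at B3LYP-D3(BJ)/def2-SVP and +1.4 kcal/mol at ωB97M-V/def2-TZVP and so changes by 1.0 kcal/mol.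

In this class, where 46 pairs of 46 reactions are counted, a reaction energy shifts by 0.7 kcal/mol in the median, a difference by 0.6 kcal/mol (sizes only); eight in ten differences change by 1.1 kcal/mol at most; a lower member can be named at B3LYP-D3(BJ)/def2-SVP in 29 pairs: at ωB97M-V/def2-TZVP the same member is lower in 23, the other in none, and the call is too close in 6; this pair was itself counted.

For one more pair from the class, the difference at ωB97M-V/def2-TZVP can be put equal to the one at B3LYP-D3(BJ)/def2-SVP, a rule that is off by 1.1 kcal/mol or less eight times out of ten; the lower member stays the lower in 23 of 29 pairs that can be ranked; the 0.6 kcal/mol of a difference compares with 0.7 kcal/mol for a reaction energy on its own: larger, though not double; agreement between the two settings is counted; the accuracy of either level is a separate matter.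

In this pair the difference changes by 1.0 kcal/mol, within the rule's 1.1 kcal/mol; at B3LYP-D3(BJ)/def2-SVP as at ωB97M-V/def2-TZVP, the lower reaction energy belongs to the phenyl member.

How often such an estimate holds was counted on some computed cases of the class; for further cases it may hold less often.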